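The forecaster thought of a Cope elimination on seeing the structures. The reactant `CC(C)[C:1](C)([CH3:6])[N+:5](C)(C)[O-:7]` is an amine oxide in which N5 carries two methyl groups and the negatively charged O7. N5 is joined to C1, and C1 bears a methyl group, an isopropyl group and the methyl carbon C6, which holds H6. The drawn change takes H6 from C6 to O7: H6-O7 forms, H6-C6 breaks, C1-N5 breaks and C6-C1 rises to a double bond. The products are `C=C(C)C(C)C` and `CN(C)O`. The drawings themselves leave open how high the step stands and how far each bond will have travelled at the saddle point.

The forecaster pictured one concerted event with H6 passing from C6 to O7 as C1-N5 broke. The forecaster judged that the fully substituted C1 should pull the barrier down somewhat. It reasoned that a methyl group would be the least activated sort of carbon to give up the hydrogen. It argued that an alkene with only two substituents would give the developing double bond little extra stabilisation. It concluded that these influences should balance at a barrier typical of such eliminations and a little under that of a less substituted case. For the moving hydrogen, the forecaster reasoned that the strongly basic oxide oxygen should pull it across readily. It expected H6-C6 to be stretched and H6-O7 to be the shorter of the two contacts at the saddle point. The forecaster concluded that the transition state should be central because the hydrogen would stand between its two partners and not yet clearly on oxygen.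

What joins the two sides of the reaction? The calculation locates a saddle point with a single imaginary frequency of 651i cm-1. The energy of the step comes next, and with it the convention behind the energies of this discussion: what follows is electronic energy at M06-2X/def2-TZVP on geometries from B3LYP-D3(BJ)/def2-SVP in the gas phase wherever nothing else is named, with each barrier counted from the reactant at its lowest located minimum. In the calculation the step has a barrier of 24.2 kcal/mol in electronic energy above the reactant at its lowest located minimum at M06-2X/def2-TZVP//B3LYP-D3(BJ)/def2-SVP in the gas phase. The blind forecast of 25.0 kcal/mol for the barrier in electronic energy above the reactant at its lowest located minimum at M06-2X/def2-TZVP//B3LYP-D3(BJ)/def2-SVP in the gas phase came out 0.8 kcal/mol too high, which counts as a hit. The computed overall change carries a reaction energy in electronic energy between the separate, relaxed molecules of the two sides at M06-2X/def2-TZVP//B3LYP-D3(BJ)/def2-SVP in the gas phase that comes to 0.6 kcal/mol.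

Next comes the departure of the hydrogen from C6. The optimised structures have H6-C6 at 1.10 Å at the reactant end of the path and H6-C6 at 1.26 Å at the transition state. The forecast of 1.35 Å for H6-C6 came out 0.09 Å too long, which counts as a hit. The other bond to the moving hydrogen lies on the oxygen side. The path has H6-O7 at 0.97 Å at the product end of the path, and the optimised saddle point has H6-O7 at 1.35 Å at the transition state. The forecast of 1.25 Å for H6-O7 came out 0.10 Å too short, which counts as a hit. The guess that H6-O7 would be the shorter of the two contacts at the saddle point did not hold, however: H6-C6 is the shorter. The carbon-nitrogen bond is the third under study, and its computed values are C1-N5 at 1.63 Å at the reactant end of the path and C1-N5 at 2.26 Å at the transition state.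

For a second measure beside the lengths, bond orders are Wiberg bond orders in the IAO basis and charges are IAO charges, at B3LYP-D3(BJ)/def2-SVP. The saddle point has a bond order of 0.56 for H6-C6 at the transition state and a bond order of 0.34 for H6-O7. Beside these stand a bond order of 0.33 for C1-N5 and a bond order of 1.30 for C6-C1. Charges on the two heteroatoms complete the account of the bonds. On the oxygen atom the calculation has a charge of -0.70 e on O7 at the reactant end of the path and a charge of -0.51 e on O7 at the transition state. On the nitrogen atom it has a charge of 0.26 e on N5 at the reactant end of the path and a charge of 0.08 e on N5 at the transition state.

The imaginary mode offers a further view of the motion at the saddle point. H6-O7 makes up 61% of the stretching of the three forming and breaking bonds in the imaginary mode, and H6-C6 makes up 37% of the stretching of the three forming and breaking bonds in the imaginary mode. C1-N5 makes up 2% of the stretching of the three forming and breaking bonds in the imaginary mode. Along the path H6-C6 and H6-O7 change together, and along the path the bonds change in one stage.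

Progress in bond order brings these measures to the look of the saddle point. H6-C6 stands at 40% of its change in bond order at the transition state, and H6-O7 stands at 39% of its change in bond order. C1-N5 stands at 59% of its change in bond order. The three forming and breaking bonds have made 46% of their change in bond order on average. The blind forecast that the transition state would be central holds: the saddle point is central.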